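Start with what is drawn. The first partner, `[CH2:8]=[CH:5][CH:6]=[O:7]`, is a chain of four reacting atoms: a methylene end C8, then C5, then the aldehyde carbon C6, then the oxygen O7. Apart from hydrogens, nothing else sits on that chain. The second partner, `[CH:2]1=[CH:1]CC1`, is a ring of four carbons whose double bond lies between C1 and C2; each of these two carbons has a ring methylene group as its other neighbour. The product `[CH:5]1=[CH:6][O:7][C@@H:2]2CC[C@@H:1]2[CH2:8]1` keeps the ring of four carbons and carries a new ring of six atoms joined to it along C1-C2. To get there, C8-C1 forms and O7-C2 forms. In the drawing C5-C6 rises to a double bond, and C8-C5, C6-O7 and C1-C2 each drop to a single bond. No bond breaks. At the transition state the reacting atoms make a ring of six atoms, and the arrangement is endo.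

From the structures alone, the forecaster reasoned that a change in which nothing breaks outright should pass through a single transition state. It thought that neither partner could support an intermediate with separated charges or unpaired electrons. The forecaster argued that C8 should be the softer and more reactive end of the chain, so the carbon-carbon bond would change before the carbon-oxygen bond. It reasoned that the ring alkene has no group to push electrons toward the aldehyde, so the barrier should be on the high side. The forecaster judged that the transition state should lie midway along the path.

Now walk along the path. Two conventions come in at this point: barriers are counted from the complex of the two partners; unless something else is named they are given in electronic energy, in the gas phase, at B3LYP-D3(BJ)/def2-SVP, and by bond order is meant the Wiberg bond order in the IAO basis. The place to look on the way up is the pair of gaps between the partners: 23% into the stretch of the path in which the bonds change, the electronic energy at B3LYP-D3(BJ)/def2-SVP in the gas phase stands at 12.4 kcal/mol above the complex of the two partners; C8-C1 is 2.30 Å long (bond order 0.19), O7-C2 is 2.41 Å long (0.10). The top of the climb is the next question, and the calculation gives a barrier of 16.7 kcal/mol in electronic energy above the complex of the two partners at B3LYP-D3(BJ)/def2-SVP in the gas phase. A second treatment on the same geometry yields a barrier of 21.2 kcal/mol in electronic energy above the complex of the two partners at ωB97M-V/def2-TZVP//B3LYP-D3(BJ)/def2-SVP in the gas phase. As to the height, the blind forecast of 24.0 kcal/mol for the barrier in electronic energy above the complex of the two partners at B3LYP-D3(BJ)/def2-SVP in the gas phase was 7.3 kcal/mol too high. On where the top lies, the blind forecast that the transition state would be central does not hold: judged by how far the bond changes have come, the transition state is early. The forecast that the path would run in one stage holds: the path runs in one stage. Regarding the sequence of the two new bonds, the forecast that C8-C1 would change before O7-C2 along the path has the numbers leaning in its favour: they put C8-C1 ahead, though not by enough on every measure for a firm call. What remains is the product end, where the same two contacts are to be read again: 100% into the stretch of the path in which the bonds change, the electronic energy at B3LYP-D3(BJ)/def2-SVP in the gas phase stands at 22.9 kcal/mol below the complex of the two partners; C8-C1 is 1.55 Å long (bond order 0.98), O7-C2 is 1.60 Å long (0.86).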